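`C[C:7]1(C)[C:9](=O)[O:6][C@H:3]1C(=O)C(F)(F)F`

Let us look at what sits where on the board: C7 carries two methyl groups, C9 is the ring carbonyl carbon, O6 links C9 to C3, and C3 carries a hydrogen and a trifluoroacetyl group. Here is the whole step as drawn: `C[C:7]1(C)[C:9](=O)[O:6][C@H:3]1C(=O)C(F)(F)F>>C[C:7](C)=[C:9]=O.O=C(C(F)(F)F)[CH:3]=[O:6]`. Counting round the lactone, we find a ring of four members. On the right-hand side C7-C3 breaks, O6-C9 breaks, C7-C9 rises to a double bond and C3-O6 rises to a double bond. As drawn, from left to right, this step is a [2+2] cycloreversion of a beta-lactone to a ketene and a carbonyl compound.

What should such a step cost, judging from the structures alone? The forecaster reasoned that two sigma bonds would be lost and two pi bonds gained, with the energy stored in the ring released on top. It argued that the two methyl groups would stabilise the ketene and would make the step less costly. The forecaster pictured a product-like transition state, and it reasoned that the barrier would come down with the products. The forecaster thought that the trifluoroacetyl group would leave the ring comparatively willing to open. The products were expected to lie above the lactone, and the transition state was expected to lie above the products.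

Now we need numbers on the board. Energies are given in electronic energy at ωB97M-V/def2-TZVP//B3LYP-D3(BJ)/def2-SVP in the gas phase, unless something else is named, and a barrier is counted from the reactant at its lowest located minimum. For the height of the saddle point, the calculation arrives at a barrier of 62.1 kcal/mol in electronic energy above the reactant at its lowest located minimum at ωB97M-V/def2-TZVP//B3LYP-D3(BJ)/def2-SVP in the gas phase. The blind forecast of 37.0 kcal/mol for the barrier in electronic energy above the reactant at its lowest located minimum at ωB97M-V/def2-TZVP//B3LYP-D3(BJ)/def2-SVP in the gas phase came out 25.1 kcal/mol too low.

Let us take the kinds of energy one at a time, starting from that bare electronic value. Zero-point energy is the energy that the vibrations of a molecule retain in their lowest state. With that term included, we write down a barrier of 59.1 kcal/mol in electronic energy with zero-point energy above the reactant at its lowest located minimum at ωB97M-V/def2-TZVP//B3LYP-D3(BJ)/def2-SVP in the gas phase. Enthalpy is the next column we draw. There the calculation has a barrier of 59.5 kcal/mol in enthalpy above the reactant at its lowest located minimum at ωB97M-V/def2-TZVP//B3LYP-D3(BJ)/def2-SVP in the gas phase. Then we turn to free energy, and the entry reads as a barrier of 59.1 kcal/mol in free energy (harmonic, 1 atm) above the reactant at its lowest located minimum at ωB97M-V/def2-TZVP//B3LYP-D3(BJ)/def2-SVP in the gas phase. The treatment of the low modes brings us to a barrier of 58.9 kcal/mol in free energy (low modes after Grimme, 1 atm) above the reactant at its lowest located minimum at ωB97M-V/def2-TZVP//B3LYP-D3(BJ)/def2-SVP in the gas phase. The standard state comes next, with a barrier of 59.1 kcal/mol in free energy (harmonic, 1 M) above the reactant at its lowest located minimum at ωB97M-V/def2-TZVP//B3LYP-D3(BJ)/def2-SVP in the gas phase and a barrier of 58.9 kcal/mol in free energy (low modes after Grimme, 1 M) above the reactant at its lowest located minimum at ωB97M-V/def2-TZVP//B3LYP-D3(BJ)/def2-SVP in the gas phase.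

From where do we start the count? The path itself ends in a minimum on the reactant side, and that point can serve as a start of its own. From the calculation we take a barrier of 62.1 kcal/mol in electronic energy above the minimum at the reactant end of the path at ωB97M-V/def2-TZVP//B3LYP-D3(BJ)/def2-SVP in the gas phase.

Where does the step lead? We put down a reaction energy in electronic energy between the minima at the two ends of the path at ωB97M-V/def2-TZVP//B3LYP-D3(BJ)/def2-SVP in the gas phase that comes to 36.2 kcal/mol. Beside it goes a reaction energy in electronic energy between the minima at the two ends of the path at B3LYP-D3(BJ)/def2-SVP in the gas phase that comes to 31.0 kcal/mol. The third entry is a reaction energy in electronic energy between the separate, relaxed molecules of the two sides at ωB97M-V/def2-TZVP//B3LYP-D3(BJ)/def2-SVP in the gas phase that comes to 41.5 kcal/mol. The blind forecast of 19.0 kcal/mol for the reaction energy in electronic energy between the separate, relaxed molecules of the two sides at ωB97M-V/def2-TZVP//B3LYP-D3(BJ)/def2-SVP in the gas phase came out 22.5 kcal/mol too low.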